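I start from the drawing, `COC[CH2:9][C:4][N:2](C)C>>COC/[CH:9]=[CH:4]/[N:2](C)C`: H9-C4 has to form and H9-C9 has to break. The step drawn here, read from left to right, is a 1,2-shift of hydrogen in a singlet carbene. Now the atoms. C4 is the carbene carbon, and it has two neighbours, N2 and C9. N2 carries two methyl groups. C9 carries H9, a second hydrogen and a methoxymethyl group. So H9 has to travel between two neighbouring carbons. C9-C4 rises to a double bond in the product. C4-N2 is drawn single on both sides.

I have three questions. Where does H9 stand at the transition state? How far has each bond come there? What does the trip cost?

Geometry goes first. At the two ends of the path, I have H9-C9 at 1.11 Å at the reactant end of the path and H9-C4 at 1.10 Å at the product end of the path. The optimised transition state has 1.29 Å for H9-C4 and 1.36 Å for H9-C9 at the transition state.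

Next I need bond orders, and here bond orders are Wiberg bond orders in the IAO basis and charges are IAO charges, at B3LYP-D3(BJ)/def2-SVP. How far along is each bond? H9-C4 has covered 52% of the way to its product bond order at the transition state, and H9-C9 has covered 56% of the way to its product bond order. On average the two forming and breaking bonds stand at 54% of their change in bond order. Where between reactant and product does that put the structure? This is a central transition state.

Now the two bonds at C4 that stay in place. What are they doing? The calculation has a bond order of 1.42 for C9-C4 at the transition state and a bond order of 1.32 for C4-N2.

What about the travelling hydrogen itself? How much charge does it carry? I compare both points: H9 has a charge of 0.12 e on H9 at the reactant end of the path and a charge of 0.22 e on H9 at the transition state.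

Is there any intermediate stop along the way? I check the path: the path runs in one stage.

Now I can turn to the cost. Here, unless something else is named, barriers are counted from the reactant at its lowest located minimum and given in electronic energy, in the gas phase, at PBE0-D3(BJ)/def2-TZVP//B3LYP-D3(BJ)/def2-SVP. For this step, the calculation gives a barrier that comes to 28.3 kcal/mol in electronic energy above the reactant at its lowest located minimum at PBE0-D3(BJ)/def2-TZVP//B3LYP-D3(BJ)/def2-SVP in the gas phase. Where does the step end? It closes with a reaction energy that comes to -33.7 kcal/mol in electronic energy between the reactant and the product, each at its lowest located minimum at PBE0-D3(BJ)/def2-TZVP//B3LYP-D3(BJ)/def2-SVP in the gas phase.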